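The problem as it is set: an imine, `C=N`, meets `CCC(O)(O)N(C)N`, and the two give `CN(N)C(=O)O` and `CCCN` by `[NH:3]=[CH2:2].CN(N)[C:6](O)([OH:7])[CH2:8]C>>CN(N)[C:6](O)=[O:7].C[CH2:8][CH2:2][NH2:3]`. How high is the barrier, and which of the two forming bonds, N3-H7 or C2-C8, is further along at the transition state?

The RGD1 data set reports no path followed from this saddle point at a DFT level; it assigned the saddle point to this reaction with a trained classifier. The saddle point and the energies are the set's: electronic energies at B3LYP-D3/TZVP in the gas phase, each side as the set optimised it, each molecule on its own. Ours, at B3LYP-D3(BJ)/def2-SVP on the set's geometries, are the bond orders (Wiberg, IAO basis) and the IAO charges.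

What must be known at the start is which bonds change. In the reactants H7 sits on O7, and C8 is bonded to C6, the carbon that also carries a second hydroxyl group and the hydrazine nitrogen. In the products the former H7 is bonded to N3 and C8 to C2. So C2-C8 forms, N3-H7 forms, C8-C6 breaks and H7-O7 breaks. The reacting atoms make a ring of six atoms at the transition state.

What would one expect from the structures alone? The forecaster reasoned that C8 is a plain alkyl carbon with no pi system to carry the bonding across, and it expected this to make the step costly. It reasoned that the three heteroatoms on C6 should help to expel C8. The forecaster thought the imine nitrogen a good base, so that H7 should be largely transferred at the transition state and the bond from N3 to H7 should be close to its normal length. Alkyl transfer between two carbons should, in the forecaster's view, leave both carbon-carbon distances long.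

How high, then? For this case the calculation gives a barrier above the separate reactants that comes to 45.7 kcal/mol. The blind forecast of 45.0 kcal/mol for the barrier was 0.7 kcal/mol too low, which counts as a hit. The balance of the two sides is a reaction energy of -34.7 kcal/mol. The way back has a reverse barrier of 80.4 kcal/mol above the separate products.

How far apart are the atoms? The saddle point has lengths of 2.43 Å for C2-C8 and 1.05 Å for N3-H7 and 2.13 Å for C8-C6 and 1.65 Å for H7-O7 at the transition state. On the carbon-carbon distance: the forecast of 2.30 Å for C2-C8 was 0.13 Å too short, which counts as a hit. For the bond to hydrogen, the forecast of 1.08 Å for N3-H7 was 0.03 Å too long, which counts as a hit.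

Lengths of unlike bonds cannot be set side by side, and the bond orders have to speak. In shares of change, N3-H7 has made 80% of its change in bond order, and C2-C8 has made 29% of its change in bond order.

Answer: a barrier of 45.7 kcal/mol above the separate reactants at B3LYP-D3/TZVP; N3-H7 further along than C2-C8 at the transition state. A second calculation, at the more reliable ωB97M-V/def2-TZVP//B3LYP-D3(BJ)/def2-SVP and with each molecule at its lowest located minimum, gives this step a forward barrier of 58.1 kcal/mol and a reaction energy of -28.5 kcal/mol.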